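We put the step on the board as drawn: `C[N+:6]([CH-:2][C:5](Oc1ccccc1)=[CH2:9])=[CH2:7]>>C[N:6]1[CH:2]=[C:5](Oc2ccccc2)[CH2:9][CH2:7]1`. Reading the left side, N6 carries a methyl group and a double bond to the methylene end C7, and it bears the formal plus charge. Its third neighbour is C2, a CH carbon with the formal minus charge. C2 is joined to C5, and C5 carries the phenoxy group and a double bond to a second methylene end, C9. The phenoxy group therefore sits right next to C9, one of the two atoms that have to meet. The product on the right is a five-membered ring that holds the nitrogen, with the phenoxy group still on a carbon of its carbon-carbon double bond.

Now the bookkeeping. C7-C9 forms. N6-C7 drops to a single bond, C5-C9 drops to a single bond, and C2-C5 rises to a double bond. The step drawn here, read from left to right, is a 1,5-electrocyclisation of a C-vinyl azomethine ylide.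

What is open? How far apart are C7 and C9 at the saddle point? The saddle point has a single imaginary frequency of 395i cm-1 and C7-C9 at 2.40 Å at the transition state. In the closed ring we find C7-C9 at 1.54 Å at the product end of the path.

The charges are IAO charges and the bond orders are of Wiberg's kind, in the IAO basis, at B3LYP-D3(BJ)/def2-SVP. How far has each bond moved at the saddle point? For the new bond the calculation has a C7-C9 bond order of 0.44 at the transition state, and C7-C9 has covered 35% of the way to its product bond order. Around it we read a C2-C5 bond order of 1.46, an N6-C7 bond order of 1.30 and a C5-C9 bond order of 1.39. Where does that place the saddle point, and what shape does the path take? The transition state is early, and the path runs in one stage.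

Do the two ends of the new bond share any change in charge on the way there? For C7 we have a charge of -0.33 e on C7 at the reactant end of the path, and then a charge of -0.24 e on C7 at the transition state. For C9 we have a charge of -0.39 e on C9 at the reactant end of the path, and then a charge of -0.38 e on C9 at the transition state.

Only now do we ask about energy. Energies are given in electronic energy at ωB97M-V/def2-TZVP//B3LYP-D3(BJ)/def2-SVP in the gas phase, unless something else is named, and a barrier is counted from the reactant at its lowest located minimum. How high is the climb to this saddle point? The calculation gives an 11.4 kcal/mol barrier in electronic energy above the reactant at its lowest located minimum at ωB97M-V/def2-TZVP//B3LYP-D3(BJ)/def2-SVP in the gas phase. And where does the step end, once the ring is closed? The step finishes with a reaction energy in electronic energy between the separate, relaxed molecules of the two sides at ωB97M-V/def2-TZVP//B3LYP-D3(BJ)/def2-SVP in the gas phase that comes to -39.8 kcal/mol.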